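Student: What happens to the atoms in this step, and how high is its barrier?

Tutor: Start with the drawing, `C[C:2](C[C:4](N)([OH:9])[CH3:1])=[O:7]>>C[C:2](C[C:4](N)=[O:9])([OH:7])[CH3:1]`: C4 of `C[C:2](=[O:7])C[C:4]([CH3:1])(N)[OH:9]` bears an amino group, a hydroxyl group made of O9 and H9, and the methyl carbon C1, and one methylene carbon joins it to C2, the ketone carbon, which carries O7 and a methyl group of its own. A carbon-carbon bond forms, a hydrogen-oxygen bond forms, a carbon-carbon bond breaks, a hydrogen-oxygen bond breaks, a carbon-oxygen single bond becomes a double bond and a carbon-oxygen double bond becomes a single bond: this pattern the step shares with the other members of its class, steps that start from one molecule, all from two public data sets, all recomputed at one level. Of a structure only the changing bonds, and which of them have an atom in common, decide on membership; 10 non-hydrogen atoms is the largest member's size. The reactant is an open-chain ketone with the amino and hydroxyl groups on one carbon, C4. C4-C1 breaks and C1-C2 forms: the methyl group of C1 is bound to C4 in the reactant and to C2 in the product. O9-H9 breaks and O7-H9 forms: H9 is bound to O9 in the reactant and to O7 in the product. C4-O9 rises to a double bond, and C2-O7 drops to a single bond. At the saddle point C1, C2, O7, H9, O9 and C4 form a ring of six atoms. The product `C[C:2]([CH3:1])([OH:7])C[C:4](N)=[O:9]` has a new amide group at C4, which now bears the amino group, the double-bonded O9 and the methylene carbon, and a new tertiary alcohol at C2, which now bears the hydroxyl group of O7 and the former H9 and two methyl groups, C1 among them. Both barriers count from the minimum at the reactant end of the path, at B3LYP-D3(BJ)/def2-SVP in the gas phase, with geometries and harmonic frequencies of that level; in this class one molecule passes through the saddle point. Vibrations keep half a quantum each even at absolute zero: the zero-point energy; its change on the way to the saddle point goes into the barrier. This step has an electronic barrier of 52.5 kcal/mol; with zero-point energy it stands at 49.9 kcal/mol: a correction of -2.6 kcal/mol. Over 162 counted steps of the class: a median correction of -3.3 kcal/mol, -4.6 kcal/mol to -2.2 kcal/mol for four in five; this step's correction lies inside that range. To estimate a further step of this class, take 3.3 kcal/mol off its electronic barrier and expect to be within 1.3 kcal/mol, as for at least four in five counted steps. Here: 49.2 kcal/mol with the median correction, 49.9 kcal/mol by the calculation: 0.7 kcal/mol apart, inside the margin.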